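I start from the drawing: `C[S@:3](=[O:9])[C:8](C)(CC(F)(F)F)[CH3:2]>>C[S:3][OH:9].C[C:8](CC(F)(F)F)=[CH2:2]`. S3 carries a methyl group, O9 and C8, and the sulfur-oxygen link is drawn double on the left. S3 is a stereocentre as drawn. Besides S3, C8 carries two methyl groups and a trifluoroethyl chain, which is a methylene joined to a trifluoromethyl group. C2 is the carbon of one of those methyl groups, and H2 is bonded to C2. So C8 stands between S3 and C2 in the one molecule on the left.

On the right I see two molecules. One is `C[S:3][OH:9]`, where S3 keeps its methyl group, O9 carries the former H2, and the sulfur-oxygen link is drawn single. The other is `[CH2:2]=[C:8](C)CC(F)(F)F`, where C8 keeps its methyl group and its trifluoroethyl chain. Now I list the bonds. H2-O9 forms. H2-C2 breaks. C8-S3 breaks. C2-C8 rises to a double bond. C8 must lose S3, and C2 must lose H2.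

The step drawn here, read from left to right, is a sulfoxide syn elimination.

I need two conventions before I go on. Bond orders are Wiberg bond orders in the IAO basis. Unless something else is named, barriers are counted from the minimum at the reactant end of the path and given in electronic energy, in the gas phase, at B3LYP-D3(BJ)/def2-SVP.

I follow H2-O9, H2-C2 and C8-S3 along the path. Once 25% of the stretch of the path in which the bonds change lies behind, the electronic energy at B3LYP-D3(BJ)/def2-SVP in the gas phase has come to 10.8 kcal/mol above the minimum at the reactant end of the path; H2-O9 measures 1.87 Å (bond order 0.07), H2-C2 measures 1.11 Å (0.87), C8-S3 measures 2.20 Å (0.65).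

Where does the transition state lie? The transition state is reached at 59% of the stretch of the path in which the bonds change. The climb to it comes out as a barrier of 21.4 kcal/mol at B3LYP-D3(BJ)/def2-SVP in the gas phase, in electronic energy, above the minimum at the reactant end of the path. Beside it the calculation also places a barrier of 33.5 kcal/mol at ωB97M-V/def2-TZVP//B3LYP-D3(BJ)/def2-SVP in the gas phase, in electronic energy, above the minimum at the reactant end of the path.

How far have the bond changes come there? Judged by how far the bond changes have come at the transition state, 51% on average (under 40% early, over 60% late), the transition state is central; the per cent of the stretch says where it lies on the way, which is another measure.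

Do H2-C2 and H2-O9 change together, or one after the other? Along the path H2-C2 and H2-O9 change together. Next I look at the two bonds to H2 at the transition state. H2-C2 and H2-O9 are about equally far along at the transition state. I also note the overall shape. The path has a single stage.

Now I go back to H2-O9, H2-C2 and C8-S3. Once 99% of the stretch of the path in which the bonds change lies behind, the electronic energy at B3LYP-D3(BJ)/def2-SVP in the gas phase has come to 6.9 kcal/mol above the minimum at the reactant end of the path; H2-O9 measures 0.99 Å (bond order 0.79), H2-C2 measures 1.90 Å (0.07), C8-S3 measures 2.86 Å (0.06). The path goes on beyond the point at 99% of that stretch: the energy there is still 4.4 kcal/mol above the minimum at the product end of the path. The calculation finds a reaction energy of 2.5 kcal/mol at B3LYP-D3(BJ)/def2-SVP in the gas phase, in electronic energy, between the minima at the two ends of the path. The def2-SVP basis is too small for the bonds of oxidised sulfur. B3LYP-D3(BJ)/def2-SVP puts this step's reaction energy too low: on the same geometries ωB97M-V/def2-TZVP gives +10.3 kcal/mol.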